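Two small groups frame the reacting atoms in `COc1cccc([N:2]=[N+:1]=[N-:6])c1.C[C:9]#[CH:4]>>COc1cccc(-[n:2]2[n:1][n:6][cH:4][c:9]2C)c1`: N2 of the azide carries a benzene ring with a methoxy group in the meta position, and C9 of the alkyne carries a methyl group while C4 carries hydrogen. N6, at the end of the azide chain, bears no substituent. As drawn, from left to right, this step is a 1,3-dipolar cycloaddition of an azide to an alkyne. Two bonds form, N2-C9 and N6-C4. The product holds a five-membered ring with three nitrogens in a row. In that product the methyl group on C9 stands directly beside the aryl group on N2.

From the structures alone, one would expect a slow step between an unactivated alkyne and an organic azide. The forecaster reasoned that a methyl group would favour neither direction of electron demand. It thought that the meta methoxy group would leave the azide close to plain phenyl azide. The forecaster expected the methyl group beside the aryl ring to raise the barrier a little against the other orientation. The forecaster reasoned that trading pi bonding for two new sigma bonds in a new ring would make the overall change strongly exothermic. It expected the use of electronic energies to make the step look more downhill still.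

What follows is electronic energy at ωB97M-V/def2-TZVP on geometries from B3LYP-D3(BJ)/def2-SVP in the gas phase, with each barrier counted from the separated molecules, wherever nothing else is named. For the climb to the saddle point, the calculation arrives at a barrier of 20.4 kcal/mol at ωB97M-V/def2-TZVP//B3LYP-D3(BJ)/def2-SVP in the gas phase, in electronic energy, above the separated molecules. The blind forecast of 26.0 kcal/mol for the barrier in electronic energy above the separated molecules at ωB97M-V/def2-TZVP//B3LYP-D3(BJ)/def2-SVP in the gas phase was 5.6 kcal/mol too high.

A second starting point is the complex that the two partners form at the reactant end of the path. From that minimum the same saddle point carries a barrier of 25.7 kcal/mol at ωB97M-V/def2-TZVP//B3LYP-D3(BJ)/def2-SVP in the gas phase, in electronic energy, above the complex of the two partners. The two zeros can also be compared with the method that produced the geometries. Counted from the complex of the two partners the barrier in electronic energy at B3LYP-D3(BJ)/def2-SVP in the gas phase is 6.5 kcal/mol higher than counted from the separated molecules. Keep basis-set superposition in mind: with a double-zeta basis, partners that sit close use each other's basis functions, so the complex and the saddle point both come out a few kcal/mol too low relative to the separated molecules.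

Now the method of calculation. Keeping the structures of the saddle point and of the minima on both sides as B3LYP-D3(BJ)/def2-SVP gave them, the barrier in electronic energy above the separated molecules in the gas phase is 14.4 kcal/mol at B3LYP-D3(BJ)/def2-SVP, 18.3 kcal/mol at B3LYP/6-31G(d), 17.1 kcal/mol at PBE0-D3(BJ)/def2-TZVP, 19.9 kcal/mol at ωB97X-D/6-311+G(d,p) and 20.4 kcal/mol at ωB97M-V/def2-TZVP. Taking the geometry's own level as the reference, from B3LYP-D3(BJ)/def2-SVP to B3LYP/6-31G(d)//B3LYP-D3(BJ)/def2-SVP the barrier, counted from the separated molecules, rises by 3.9 kcal/mol; both barriers are in electronic energy in the gas phase. In the same comparison, from B3LYP-D3(BJ)/def2-SVP to PBE0-D3(BJ)/def2-TZVP//B3LYP-D3(BJ)/def2-SVP the barrier, counted from the separated molecules, rises by 2.7 kcal/mol; both barriers are in electronic energy in the gas phase. The third comparison runs alike: from B3LYP-D3(BJ)/def2-SVP to ωB97X-D/6-311+G(d,p)//B3LYP-D3(BJ)/def2-SVP the barrier, counted from the separated molecules, rises by 5.5 kcal/mol; both barriers are in electronic energy in the gas phase.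

Continuum models come last. For the first of them, the barrier, counted from the separated molecules, rises by 1.7 kcal/mol on the way from the gas phase into a conductor-like polarizable continuum model of acetonitrile, at B3LYP-D3(BJ)/def2-SVP, in electronic energy. With the second, the barrier, counted from the separated molecules, moves by 0.7 kcal/mol on the way from the gas phase into the SMD (solvation model based on density) continuum model of acetonitrile, at B3LYP-D3(BJ)/def2-SVP, in electronic energy: the two values count as about the same. Turning to toluene, the barrier, counted from the separated molecules, moves by 1.0 kcal/mol on the way from the gas phase into a conductor-like polarizable continuum model of toluene, at B3LYP-D3(BJ)/def2-SVP, in electronic energy: the two values count as about the same. The last model completes the set: the barrier, counted from the separated molecules, moves by 0.1 kcal/mol on the way from the gas phase into the SMD (solvation model based on density) continuum model of toluene, at B3LYP-D3(BJ)/def2-SVP, in electronic energy: the two values count as about the same.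

The step leads to the triazole ring of the product. The path shows a -63.5 kcal/mol reaction energy at B3LYP-D3(BJ)/def2-SVP in the gas phase, in electronic energy, between the minima at the two ends of the path. The calculation reaches a -65.4 kcal/mol reaction energy at ωB97M-V/def2-TZVP//B3LYP-D3(BJ)/def2-SVP in the gas phase, in electronic energy, between the minima at the two ends of the path. The two sides have a -70.7 kcal/mol reaction energy at ωB97M-V/def2-TZVP//B3LYP-D3(BJ)/def2-SVP in the gas phase, in electronic energy, between the separate, relaxed molecules of the two sides. The blind forecast of -60.0 kcal/mol for the reaction energy in electronic energy between the separate, relaxed molecules of the two sides at ωB97M-V/def2-TZVP//B3LYP-D3(BJ)/def2-SVP in the gas phase was 10.7 kcal/mol too high.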